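Study note, drawing first, looking at what sits on or next to the reacting atoms: `C1CO[B:5]([CH2:9][C:1]#[CH:8])O1.CC(C)[CH:4]=[O:7]>>CC(C)[C@@H:4]([CH:8]=[C:1]=[CH2:9])[O:7][B:5]1OCCO1`. The boron partner is `C1CO[B:5]([CH2:9][C:1]#[CH:8])O1`. Its B5 belongs to a five-membered ring with two oxygens and two methylene carbons, and it also carries the methylene carbon C9. C9 is bonded to C1, and C1 is triple-bonded to the terminal carbon C8, which bears one hydrogen. The other partner is the aldehyde `CC(C)[CH:4]=[O:7]`, where the carbonyl carbon C4 bears an isopropyl group and a hydrogen and is double-bonded to O7. The step drawn here, read from left to right, is a propargylboration of an aldehyde, in which the far end of the triple bond takes the carbonyl carbon over a ring of six.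

On the product side there is one molecule, `CC(C)[C@@H:4]([CH:8]=[C:1]=[CH2:9])[O:7][B:5]1OCCO1`. Two bonds are new: C8-C4 forms between the alkyne end and the carbonyl carbon, and B5-O7 forms between boron and the carbonyl oxygen. One bond is gone: C9-B5 breaks, which takes boron off the methylene carbon. The carbon chain is redrawn as well. C8-C1 drops to a double bond, C1-C9 rises to a double bond, and the three carbons C8, C1 and C9 now make an allene with a terminal methylene end. O7-C4 drops to a single bond, and C4 is drawn as a stereocentre with a defined configuration. O7 now links that carbon to boron.

The geometries, the harmonic frequencies and the energies all come from one level, B3LYP-D3(BJ)/def2-SVP in the gas phase; both reaction energies are differences between the separate, relaxed molecules of the two sides, product side less reactant side; in this class two molecules become one; free energies are for ideal gases at 298.15 K, each species at 1 atm; the entropy term of a correction is minus that temperature times the change of entropy, so a loss of entropy gives it a plus sign. The electronic reaction energy of this step, -45.8 kcal/mol, becomes -29.1 kcal/mol in free energy: the correction amounts to +16.7 kcal/mol. Two molecules end as one, so free motion has turned into vibration: the entropy term alone comes to +14.0 kcal/mol; zero-point energy and thermal enthalpy make up the other +2.7 kcal/mol of the correction. Over 30,148 computed steps of every class in which two molecules become one (up to 28 non-hydrogen atoms), the middle one of the corrections is +18.1 kcal/mol; four in five stay between +16.0 kcal/mol and +19.8 kcal/mol; without a class to go by, the rule by the count of molecules gives the estimate: the electronic reaction energy plus 18.1 kcal/mol, with a margin of 2.1 kcal/mol. That count is mostly of cycloadditions, though, and a whole class of any kind can lie outside its margin, often at about 15 kcal/mol. In this one class 48 steps are counted: median correction +16.4 kcal/mol, four fifths of them between +14.9 kcal/mol and +17.6 kcal/mol; this step lies inside that range. The class's rule gives a further step's reaction energy in free energy as its electronic reaction energy plus 16.4 kcal/mol, and its margin is 1.5 kcal/mol, the greatest distance from the median inside that range; at least four in five of the counted steps lie within it; what the margin covers is the correction's spread, not the error of a reaction energy. On this step, by the count of molecules alone, -45.8 kcal/mol plus 18.1 kcal/mol gives -27.7 kcal/mol, which lies 1.4 kcal/mol from the computed -29.1 kcal/mol: inside the count's margin of 2.1 kcal/mol. With the class's median instead, -45.8 kcal/mol plus 16.4 kcal/mol makes -29.4 kcal/mol, 0.3 kcal/mol away from the computed -29.1 kcal/mol, inside the class's margin of 1.5 kcal/mol; here the class's rule comes nearer.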